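Let us start with the two molecules on the board, `C[C:9](C)=[S+:7][O-:1]` and `N#C[C:3]#[C:4]C#N`, and read what sits on each reacting atom. In the left one, C9 carries two methyl groups and is doubly bonded to S7. S7 bears a formal positive charge, O1 next to it bears a formal negative charge, and a single bond joins the two. The chain of three atoms C9, S7, O1 therefore has a carbon at one end and an oxygen at the other. In the right one, C3 and C4 are joined by a triple bond, and each of them carries one cyano group, so both ends of that triple bond bear the same group.

The molecule on the right of the arrow is `C[C:9]1(C)[S:7][O:1][C:4](C#N)=[C:3]1C#N`. Its ring has five atoms: C9, S7, O1, C4 and C3. Reading round it, C9 keeps both methyl groups and is bonded to C3, O1 is bonded to C4, and C3 and C4 each keep their cyano group. This structure carries no formal charges.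

Two bonds form, C9-C3 and O1-C4. C9-S7 drops to a single bond. C3-C4, triple on the left, stands as a double bond on the right.

The step drawn here, read from left to right, is a 1,3-dipolar cycloaddition of a sulfine (a thiocarbonyl oxide) to an alkyne.

What is open at the board? How many stages does the path have? Where does the transition state lie, and how high is it? And what energy separates the two ends?

What follows is electronic energy at B3LYP-D3(BJ)/def2-SVP in the gas phase wherever nothing else is named, with each barrier counted from the complex of the two partners. By bond order is meant the Wiberg bond order in the IAO basis.

Now we walk along the path from the reactant end. The two contacts to keep an eye on are C9 to C3, between the carbon with the methyl groups and one alkyne carbon, and O1 to C4, between the oxygen and the other alkyne carbon. In the calculation, at 1% of the stretch of the path in which the bonds change the electronic energy at B3LYP-D3(BJ)/def2-SVP in the gas phase is 6.7 kcal/mol above the complex of the two partners, with C9-C3 at 2.87 Å (bond order 0.04), O1-C4 at 2.38 Å (0.09).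

How many stages does this path pass through? The path runs in one stage.

Next comes the top of the climb. Where on the stretch do we find it? The transition state comes at 38% of the stretch of the path in which the bonds change. Judged by how far the bond changes have come, the transition state is early. The height of that saddle point comes out as a 16.4 kcal/mol barrier in electronic energy above the complex of the two partners at B3LYP-D3(BJ)/def2-SVP in the gas phase. Beside it we place a 22.2 kcal/mol barrier in electronic energy above the complex of the two partners at ωB97M-V/def2-TZVP//B3LYP-D3(BJ)/def2-SVP in the gas phase.

Past the saddle point we go on along the path and look once more at the same two contacts, C9 to C3 and O1 to C4. Next, at 76% of the stretch of the path in which the bonds change the electronic energy at B3LYP-D3(BJ)/def2-SVP in the gas phase is 7.4 kcal/mol below the complex of the two partners, with C9-C3 at 2.01 Å (bond order 0.70), O1-C4 at 1.40 Å (1.00).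

At 76% of that stretch the path is not yet at its end: the energy there lies 40.4 kcal/mol above the minimum at the product end of the path. The calculation gives a -47.8 kcal/mol reaction energy in electronic energy between the minima at the two ends of the path at B3LYP-D3(BJ)/def2-SVP in the gas phase. A basis as small as def2-SVP describes oxidised sulfur poorly. With the geometries unchanged, a better level, ωB97M-V/def2-TZVP, gives this step a reaction energy of -45.3 kcal/mol.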